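Student: How high is the barrier for this loss of nitrogen, and is "the barrier" one single number?

Tutor: Begin with the drawing, `COC(=O)[C@:9]12C(C)(C)C[C@H:4]([CH:1]=[N:5]1)[N:3]=[N:6]2>>COC(=O)[C:9]1=[N:5][CH:1]=[CH:4]CC1(C)C.[N:3]#[N:6]`. C9 carries the ester group. It is also joined to the carbon with two methyl groups, to N5 of the imine bridge and to N6 of the azo bridge. C4 carries a hydrogen and is joined to N3, to C1 and to the methylene group. As drawn, C9-N6 and N3-C4 break, and N6-N3 ends as the triple bond of dinitrogen. C9-N5 and C4-C1 rise to double bonds, and C1-N5 drops to a single bond. What remains is a six-membered ring holding one nitrogen atom.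

The step drawn here, read from left to right, is a retro-Diels-Alder loss of dinitrogen from the bicyclic adduct of an azine and an alkene.

Before any calculation, what might one say from these structures? The forecaster reasoned that the loss would be a concerted pericyclic event. It expected the ester group to help, since that group could stabilise developing radical or partial-charge character at C9. The forecaster thought that flattening the bicycle would lower the barrier further. It expected a strongly exothermic step, because two weak carbon-nitrogen sigma bonds would be traded for the nitrogen-nitrogen triple bond and two new pi bonds.

Now for numbers, and a convention has to come first: here the level is ωB97M-V/def2-TZVP//B3LYP-D3(BJ)/def2-SVP in the gas phase, energies are told in electronic energy and a barrier is measured from the reactant at its lowest located minimum, save where something else is named. For this saddle point the calculation gives a 9.6 kcal/mol barrier in electronic energy above the reactant at its lowest located minimum at ωB97M-V/def2-TZVP//B3LYP-D3(BJ)/def2-SVP in the gas phase. The blind forecast of 32.0 kcal/mol for the barrier in electronic energy above the reactant at its lowest located minimum at ωB97M-V/def2-TZVP//B3LYP-D3(BJ)/def2-SVP in the gas phase lies 22.4 kcal/mol over the calculated value.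

That answers how high, so turn to your second question. Keep the structures and change the method used for the energy. On the geometries optimised at B3LYP-D3(BJ)/def2-SVP, the saddle point's and those of the minima on both sides, the barrier in electronic energy above the reactant at its lowest located minimum in the gas phase comes to 6.1 kcal/mol at B3LYP-D3(BJ)/def2-SVP, 9.4 kcal/mol at PBE0-D3(BJ)/def2-SVP, 9.8 kcal/mol at ωB97X-D/6-311+G(d,p), 10.8 kcal/mol at ωB97X-D/def2-SVP and 9.6 kcal/mol at ωB97M-V/def2-TZVP. Each of these can also be read as a shift. Set against B3LYP-D3(BJ)/def2-SVP, PBE0-D3(BJ)/def2-SVP//B3LYP-D3(BJ)/def2-SVP raises the barrier, counted from the reactant at its lowest located minimum, by 3.3 kcal/mol; both barriers are in electronic energy in the gas phase. Next, set against B3LYP-D3(BJ)/def2-SVP, ωB97X-D/6-311+G(d,p)//B3LYP-D3(BJ)/def2-SVP raises the barrier, counted from the reactant at its lowest located minimum, by 3.7 kcal/mol; both barriers are in electronic energy in the gas phase. Finally, set against B3LYP-D3(BJ)/def2-SVP, ωB97X-D/def2-SVP//B3LYP-D3(BJ)/def2-SVP raises the barrier, counted from the reactant at its lowest located minimum, by 4.7 kcal/mol; both barriers are in electronic energy in the gas phase.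

Last, where does the step lead? The path ends with a -37.8 kcal/mol reaction energy in electronic energy between the minima at the two ends of the path at ωB97M-V/def2-TZVP//B3LYP-D3(BJ)/def2-SVP in the gas phase. The same path also has a -36.4 kcal/mol reaction energy in electronic energy between the minima at the two ends of the path at B3LYP-D3(BJ)/def2-SVP in the gas phase. Separation brings a -35.6 kcal/mol reaction energy in electronic energy between the separate, relaxed molecules of the two sides at ωB97M-V/def2-TZVP//B3LYP-D3(BJ)/def2-SVP in the gas phase. The blind forecast of -45.0 kcal/mol for the reaction energy in electronic energy between the separate, relaxed molecules of the two sides at ωB97M-V/def2-TZVP//B3LYP-D3(BJ)/def2-SVP in the gas phase lies 9.4 kcal/mol under the calculated value.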